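`O[C:9](O)=[O:7].N/[CH:5]=[CH:6]\O`

The atoms whose bonds have to be made and broken are C9, O7, C5 and C6, labelled in this reaction: `O[C:9](O)=[O:7].N/[CH:5]=[CH:6]\O>>N[C@@H:5]1[C:9](O)(O)[O:7][C@@H:6]1O`. The class of this step gathers steps that start from two molecules, drawn from a public data set and recomputed alike, in each of which, as here, a carbon-carbon bond forms, a carbon-oxygen bond forms, a carbon-carbon double bond becomes a single bond and a carbon-oxygen double bond becomes a single bond. In the steps of one class the same bonds change and the same ones share an atom; the members have at most 10 non-hydrogen atoms.

One molecule is carbonic acid, `[O:7]=[C:9](O)O`: C9 carries two hydroxyl groups and a double bond to O7. The other is `N/[CH:5]=[CH:6]\O`, a two-carbon alkene with a double bond between C5 and C6. C5 bears an amino group and one hydrogen, C6 bears a hydroxyl group and one hydrogen, and the drawing puts the amino and hydroxyl groups on the same side of the double bond.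

C9-C5 forms, joining the central carbon of the acid to the amino-bearing carbon of the alkene. O7-C6 forms, joining the carbonyl oxygen of the acid to the hydroxyl-bearing carbon. C6-C5 drops to a single bond, and C9-O7 drops to a single bond. At the saddle point the reacting atoms form a ring of four atoms.

The product, `N[C@H:5]1[C@@H:6](O)[O:7][C:9]1(O)O`, is an oxetane, with a new four-membered ring of C5, C9, O7 and C6. In it C9 bears two hydroxyl groups, C5 an amino group and C6 a hydroxyl group, and O7 is the ring oxygen.

Both barriers are electronic energies in the gas phase, counted from the separated molecules, on geometries from B3LYP-D3(BJ)/def2-SVP. This step's barrier is 55.5 kcal/mol at M06-2X/def2-TZVP and 53.6 kcal/mol at ωB97M-V/def2-TZVP: it moves by -1.9 kcal/mol. The class's own record, 193 steps computed alike: a median move of -1.5 kcal/mol, eight of ten from -2.3 kcal/mol to -0.9 kcal/mol: this step lies inside that span. What carries over to a next step computed alike is the barrier at M06-2X/def2-TZVP plus the class's median, with an allowance of 0.8 kcal/mol, as an estimate of the barrier at ωB97M-V/def2-TZVP: eight of ten or more of the counted steps lay inside. Left as it stands, this step's 55.5 kcal/mol at M06-2X/def2-TZVP lies 1.9 kcal/mol from its barrier at ωB97M-V/def2-TZVP; adding the median gives 54.0 kcal/mol and leaves 0.4 kcal/mol: within the allowance. The 193 steps counted include this step.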